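What could the forecaster see? It had the structures, the bonds that change, the level, the medium and the question asked. It saw no number of the calculation. The step as drawn: `CC(=O)OC[C:10]1=[C:4](C(F)(F)F)[O:3][C:1](=[O:5])[C:9]1=[O:7]>>CC(=O)OC[C:10]([C:4](C(F)(F)F)=[O:3])=[C:9]=[O:7].[C-:1]#[O+:5]`.

The step drawn here, read from left to right, is a loss of carbon monoxide from a furan-2,3-dione to an alpha-oxoketene.

What does the drawing say? The reactant is a ring of five atoms. O3 joins C4 to C1, C1 bears O5, and C9 bears O7. C4 carries the trifluoromethyl group and C10 the acetoxymethyl group. Two bonds break, O3-C1 and C1-C9, and C1 leaves with O5 as carbon monoxide. In the remaining chain C9 is the ketene carbon, O3-C4 rises to a double bond, C9-C10 rises to a double bond, and C10-C4 drops to a single bond; in the carbon monoxide C1-O5 rises to a triple bond.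

How high should the barrier be? The forecaster reasoned that the stable diatomic product would help. It argued that the trifluoromethyl group on C4 would draw electron density from O3 and lower the cost of cleaving O3-C1. It also reasoned that turning a carbonyl carbon into free carbon monoxide would demand much electronic reorganization. The forecaster concluded that the dione should lose the gas on moderate heating and stay intact at room temperature.

How should the saddle point look? The forecaster thought that the bond between the two carbonyl carbons would be weak and polarized. It expected C1-C9 to stretch furthest. It expected O3-C1 to lag and to stay partly intact. The forecaster pictured a ketene framework only partly formed. It concluded that the transition state should sit midway between reactant and products.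

How high is the climb? The level is ωB97M-V/def2-TZVP//B3LYP-D3(BJ)/def2-SVP in the gas phase and the energies are given in free energy (low modes after Grimme, 1 M), unless something else is named; a barrier is counted from the reactant at its lowest located minimum. Across the step the calculation has a reaction energy of -6.2 kcal/mol in free energy (low modes after Grimme, 1 M) between the separate, relaxed molecules of the two sides at ωB97M-V/def2-TZVP//B3LYP-D3(BJ)/def2-SVP in the gas phase. For the saddle point, keeping the structures of the saddle point and of the minima on both sides as B3LYP-D3(BJ)/def2-SVP gave them, the barrier in free energy (low modes after Grimme, 1 M) above the reactant at its lowest located minimum in the gas phase is 23.5 kcal/mol at B3LYP-D3(BJ)/def2-SVP, 19.7 kcal/mol at B3LYP-D3(BJ)/def2-TZVP, 21.9 kcal/mol at M06-2X/6-311+G(d,p), 23.3 kcal/mol at M06-2X/def2-TZVP and 23.2 kcal/mol at ωB97M-V/def2-TZVP. The blind forecast of 28.0 kcal/mol for the barrier in free energy (low modes after Grimme, 1 M) above the reactant at its lowest located minimum at ωB97M-V/def2-TZVP//B3LYP-D3(BJ)/def2-SVP in the gas phase lies 4.8 kcal/mol over the calculated value.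

How long are the two breaking bonds? The saddle point has a single imaginary frequency of 260i cm-1. The carbon-oxygen bond comes with an O3-C1 distance of 1.40 Å at the reactant end of the path, then an O3-C1 distance of 2.12 Å at the transition state. The forecast of 1.75 Å for O3-C1 is 0.37 Å shorter than the calculated value. The carbon-carbon bond comes with a C1-C9 distance of 1.56 Å at the reactant end of the path, then a C1-C9 distance of 2.05 Å at the transition state. The forecast of 2.05 Å for C1-C9 is exactly the calculated value and counts as a hit.

Where on the path does the saddle point stand? The charges are IAO charges and the bond orders are of Wiberg's kind, in the IAO basis, at B3LYP-D3(BJ)/def2-SVP. On that scale the structure has an O3-C1 bond order of 0.21 at the transition state and a C1-C9 bond order of 0.38. The remaining ring bonds stand with an O3-C4 bond order of 1.62, a C9-C10 bond order of 1.36 and a C10-C4 bond order of 1.23. O3-C1 has covered 78% of the way to its product bond order, and C1-C9 has covered 56% of the way to its product bond order. The forecast that C1-C9 would stretch furthest and O3-C1 would lag does not hold: O3-C1 leads. On average the two breaking bonds stand at 67% of their change in bond order. The blind forecast that the transition state would be central does not hold: the saddle point is late.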